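`COC[C@:9]1(C)[CH2:2][C:7](=O)[O:4]1`

Which of the bonds C2-C7, C9-O4, C2-C9 and O4-C7 have to be made or broken in `COC[C@:9]1(C)[CH2:2][C:7](=O)[O:4]1>>COC[C:9](C)=[CH2:2].O=[C:7]=[O:4]`?

The step drawn here, read from left to right, is a loss of carbon dioxide from a beta-lactone ([2+2] cycloreversion to an alkene).

What does the reactant look like? The molecule `COC[C@:9]1(C)[CH2:2][C:7](=O)[O:4]1` holds one ring of four atoms. Its members are C9, C2, C7 and O4, in that order, with O4 bonded back to C9. C7 also carries a carbonyl oxygen outside the ring, so C7 and O4 are the carbonyl carbon and the ring oxygen of a cyclic ester.

What sits on the reacting atoms? C9 bears two groups beyond its ring bonds: a methyl group and a methoxymethyl group. It has no hydrogen and is drawn as a stereocentre. The ether oxygen of the methoxymethyl group is separated from C9 by a methylene. C2 is a ring methylene, with two hydrogens and no substituent. C7 has no hydrogen. O4 bears nothing beyond its bonds to C7 and C9.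

Which bonds are lost? Two bonds break. C2-C7 is the carbon-carbon bond between the ring methylene and the carbonyl carbon, and it breaks. C9-O4 is the carbon-oxygen bond between the substituted ring carbon and the ring oxygen, and it breaks as well. These two bonds share no atom: they stand on opposite sides of the ring.

What becomes of the other two ring bonds? C2-C9 remains and rises to a double bond. O4-C7 remains and rises to a double bond too. No bond forms between atoms that were apart in the reactant.

Where do the atoms end up? One molecule gives two. C9 and C2 end in the alkene `[CH2:2]=[C:9](C)COC`, in which C9 still carries its methyl and methoxymethyl groups and C2 is the terminal methylene. The stereocentre at C9 is gone in this product. C7 ends in carbon dioxide `O=[C:7]=[O:4]`, bonded to O4 and to the oxygen that was the carbonyl oxygen of the reactant. Reactant and products are all neutral as drawn.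

A bond's progress is the share made of its change in Wiberg bond order from end to end of the path; the energies, electronic, in the gas phase, at B3LYP-D3(BJ)/def2-SVP, count from the minimum at the reactant end of the path. 33.8 kcal/mol is the barrier, -11.9 kcal/mol the reaction energy. The saddle point in numbers: C2-C7 1.74 Å (bond order 0.61) and C9-O4 2.22 Å (bond order 0.15).

At the saddle point the two breaking bonds have come 59% of their way on the mean; its class, 142 steps computed alike, has a median of 59%, with eight of ten from 57% to 60%: this step lies at that median. These steps split at their median reaction energy, -14.7 kcal/mol: the more downhill half has its saddle points at a median of 59%, the other half at 59%: within a point of each other: in this class the two halves do not part; this step is of the less downhill half. Over 87 classes computed alike the classes' saddle points lie at a median of 27% in the most downhill third of the classes, by their median reaction energies (-107.9 kcal/mol to -31.5 kcal/mol), of 39% in the middle third and of 51% in the third at the uphill end (-9.5 kcal/mol to +39.7 kcal/mol); this step's class, at -14.7 kcal/mol, stands in the middle third; for related steps textbooks know this direction, the more downhill the earlier the saddle point, as the Hammond postulate.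

Of every 100 steps of this step's class 0 have the bond in C2-C7's place further along at the saddle point, 98 the one in C9-O4's place, and in 2 the two are level or no call can be made; in this step C9-O4 is the further along. A next step of this step's class has 2 points to allow for around the class's median: eight of ten or more of its steps keep within that.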